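I start with what is drawn. The reactant is `C[CH:8]([CH:1]=O)[C:3](O)=[C:5]=N`. C8 is a saturated carbon. It carries a methyl group, one hydrogen, the formyl carbon C1 and C3. C3 bears the hydroxyl group and is drawn with a double bond to C5. C5 is drawn with a second double bond to nitrogen, and it has no other neighbour. C1 is the carbon of the aldehyde.

Now the product, `[H]/N=[C:5]([CH:1]=O)/[C:3](O)=[CH:8]/C`. C1 sits on C5. C8 keeps its methyl group and its hydrogen.

I list the changes. C5-C1 forms. C1-C8 breaks. C3-C8 rises to a double bond. C3-C5 drops to a single bond. The formyl group moves from one end of the chain C8, C3, C5 to the other end. The reacting atoms C1, C8, C3 and C5 make a ring of four atoms at the transition state.

What would one expect from the structures alone? The forecaster pictured C1 bridging C8 and C5 while only weakly attached to either. It reasoned that the aldehyde carbonyl could steady the partly detached carbon, but it thought that a shift of this kind would stay costly. The forecaster assumed that the top is reached mainly by stretching the old bond while the new one is still long, so it expected C1-C8 to change before C5-C1. The forecaster judged the step to release energy, and it expected a transition state near the middle of the path. The forecaster thought that the shift would run in a single stage with no plateau on the way.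

Now I walk the path. I fix my conventions before any number: the level is B3LYP-D3(BJ)/def2-SVP in the gas phase and the energies are given in electronic energy, unless something else is named; a barrier is counted from the minimum at the reactant end of the path. For the bonds, bond orders are Wiberg bond orders in the IAO basis and charges are IAO charges.

I begin near the reactant end and watch the gap between C5 and C1 and the bond from C1 to C8: at 2% of the stretch of the path in which the bonds change the electronic energy at B3LYP-D3(BJ)/def2-SVP in the gas phase is 17.3 kcal/mol above the minimum at the reactant end of the path, with C5-C1 at 2.27 Å (bond order 0.11), C1-C8 at 1.55 Å (0.93).

Next I want the top. Where is it? The transition state comes at 36% of the stretch of the path in which the bonds change. For the height, the path shows a barrier in electronic energy above the minimum at the reactant end of the path at B3LYP-D3(BJ)/def2-SVP in the gas phase that comes to 47.0 kcal/mol. A single-point check on the same geometries yields a barrier in electronic energy above the minimum at the reactant end of the path at ωB97M-V/def2-TZVP//B3LYP-D3(BJ)/def2-SVP in the gas phase that comes to 50.2 kcal/mol. On the height, then: the blind forecast of 39.0 kcal/mol for the barrier in electronic energy above the minimum at the reactant end of the path at B3LYP-D3(BJ)/def2-SVP in the gas phase was 8.0 kcal/mol too low. As for the place of the top, the blind forecast that the transition state would be central holds: judged by how far the bond changes have come, the transition state is central.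

I move on past the top. I look at the same two distances again, and at the energy beside them: at 51% of the stretch of the path in which the bonds change the electronic energy at B3LYP-D3(BJ)/def2-SVP in the gas phase is 34.6 kcal/mol above the minimum at the reactant end of the path, with C5-C1 at 1.59 Å (bond order 0.86), C1-C8 at 2.00 Å (0.31).

How do the two bonds stand relative to each other? At the transition state, C5-C1 is further along than C1-C8. C5-C1 reaches half of its change at 30% of the stretch of the path in which the bonds change. C1-C8 reaches half of its change at 42% of that stretch. Turning to the sequence: the blind forecast that C1-C8 would change before C5-C1 along the path has the numbers leaning against it: they put C5-C1 ahead, though not by enough on every measure for a firm call.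

One question is left, the shape of the path. The forecast that the path would run in one stage holds: the path has a single stage.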